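The step as drawn: `O=c1ccn(C[C@H](O)[C@@H](CO)[OH:2])c(=O)[nH]1.CN(C)c1cc[n+:4]([C:6](C)=O)cc1.CC(=O)[O-:8]>>C[C:6](=O)[O:2][C@H](CO)[C@@H](O)Cn1ccc(=O)[nH]c1=O.CC(=O)[OH:8].CN(C)c1cc[n:4]cc1`. The drawing shows an acyl transfer from an acyl pyridinium ion to an alcohol, with a carboxylate taking the proton. C6 is the carbonyl carbon of the acetyl dimethylaminopyridinium. It bears a methyl group and a double-bonded oxygen, and its remaining bond goes to N4, the ring nitrogen with the formal positive charge. The dimethylamino group sits on the ring position opposite N4. O2 is a secondary hydroxyl oxygen of the substrate and carries H2. The carbon bearing O2 also bears a hydroxymethyl group, and its other neighbour bears the second secondary hydroxyl. O8 is the acetate oxygen with the formal negative charge.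

Comparing the two sides, O2-C6 and H2-O8 are new bonds, while C6-N4 and O2-H2 are lost. How long are these bonds at the transition state? How high is the barrier, and where does the step end?

Take the two bonds that are lost. The computation shows a C6-N4 distance of 1.45 Å at the path's reactant end and O2-H2 at 1.00 Å in the path's first minimum. The optimised transition state has C6-N4 measuring 1.54 Å at the saddle point and O2-H2 at 1.50 Å in the transition structure. And the two new ones? That same structure has O2-C6 at 1.84 Å at the transition state and H2-O8 at 1.04 Å at the saddle. For comparison, the computation gives an O2-C6 separation of 1.36 Å at the product end of the path and H2-O8 at 0.97 Å at the product end of the path.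

Lengths are one measure, and bond orders are another. Here, the Wiberg bond orders were computed with GFN2-xTB. Between O2 and O8, where does H2 stand? The saddle point carries an O2-H2 bond order of 0.16 in the transition state beside an H2-O8 bond order of 0.68. And what about the two bonds at C6? Here the computed structure has an O2-C6 bond order of 0.45 beside a C6-N4 bond order of 0.80.

Now to the energies. The neural network potential OrbMol v2 supplied the geometries and energies. The potential approximates ωB97M-V/def2-TZVPD. Electronic energies were corrected by a small network taught on like steps at the potential's target DFT level. For the numbers below, the scale is gas-phase electronic energy, from the starting minimum; at the reactant end the molecules lie together as one complex. How high is the step? The calculation finds a barrier of 14.8 kcal/mol. And the balance between the two sides? The products come out with a -8.4 kcal/mol reaction energy between the minima at either end, where the products lie together as one complex. The start is one located arrangement of the partners, in one conformer, which need not be the lowest. Zero-point energy is not part of the electronic energies, while a hydrogen moves in this step. Not drawn is a hydrogen bond at the start and at the saddle point, from a hydroxyl hydrogen of the substrate that stays on its atom to O8. The path ends with the pyridine off the carbon, and a shallow adduct in between cannot be ruled out at the reference level.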